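The bonds that have to be made can be read off the drawn reaction, `O=C1CC[N+:9](=[CH2:4])[N-:1]1.Clc1cccc([C:6]#[CH:3])c1>>O=C1CC[N:9]2[CH2:4][C:6](c3cccc(Cl)c3)=[CH:3][N:1]12`: C4-C6 and N1-C3 are new in the product. C4-N9, drawn double between the methylene end and the positively charged N9, drops to a single bond. C6-C3, the triple bond of the reactant with the chlorophenyl group on C6, is drawn as a double bond in the product. N1 carries the negative formal charge in the reactant and is drawn neutral in the product, bonded to N9, C3 and the carbonyl carbon. The product holds two five-membered rings that share the nitrogen-nitrogen bond. As drawn, from left to right, this step is a 1,3-dipolar cycloaddition of an azomethine imine to an alkyne.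

The saddle point of this step and the minima on both sides were optimised at B3LYP-D3(BJ)/def2-SVP, and the other two levels discussed here are single points on those geometries. This case therefore poses two plain questions. How high is the barrier at each of the three levels? And by how much does each single-point level differ from the level of the geometry? The setting, unless another is named: electronic energy, B3LYP-D3(BJ)/def2-SVP, the gas phase, with a barrier measured from the separated molecules.

The level of the geometry comes first, and there the calculation finds a barrier that comes to 6.2 kcal/mol in electronic energy above the separated molecules at B3LYP-D3(BJ)/def2-SVP in the gas phase. The first of the single-point levels returns a barrier that comes to 9.1 kcal/mol in electronic energy above the separated molecules at M06-2X/6-311+G(d,p)//B3LYP-D3(BJ)/def2-SVP in the gas phase. The second single-point level records a barrier that comes to 10.0 kcal/mol in electronic energy above the separated molecules at ωB97M-V/def2-TZVP//B3LYP-D3(BJ)/def2-SVP in the gas phase.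

What of the whole step, from the separate reactants to the product? The level of the geometry assigns it a reaction energy of -62.7 kcal/mol in electronic energy between the separate, relaxed molecules of the two sides at B3LYP-D3(BJ)/def2-SVP in the gas phase. The first single-point level returns a reaction energy of -58.3 kcal/mol in electronic energy between the separate, relaxed molecules of the two sides at M06-2X/6-311+G(d,p)//B3LYP-D3(BJ)/def2-SVP in the gas phase. The second has a reaction energy of -59.7 kcal/mol in electronic energy between the separate, relaxed molecules of the two sides at ωB97M-V/def2-TZVP//B3LYP-D3(BJ)/def2-SVP in the gas phase.

The remaining question concerns the barrier alone, taken against the level of the geometry and in the same order of levels as before. For the first single-point level, from B3LYP-D3(BJ)/def2-SVP to M06-2X/6-311+G(d,p)//B3LYP-D3(BJ)/def2-SVP the barrier, counted from the separated molecules, rises by 2.9 kcal/mol; both barriers are in electronic energy in the gas phase. For the second, from B3LYP-D3(BJ)/def2-SVP to ωB97M-V/def2-TZVP//B3LYP-D3(BJ)/def2-SVP the barrier, counted from the separated molecules, rises by 3.8 kcal/mol; both barriers are in electronic energy in the gas phase.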